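In `C1CC([C:7]2=[CH:3][C@@H:9]([B:6]3OCCO3)[CH:8]=[CH:1]2)C1>>C1CC([C:7]2=[CH:1][C@H:8]([B:6]3OCCO3)[CH:9]=[CH:3]2)C1` the bond to be made is B6-C8 and the bond to be broken is B6-C9. As drawn, from left to right, this step is a [1,5]-sigmatropic shift of a boryl group around a cyclopentadiene ring. The two sides of this step are mirror images of one molecule, which a drawing without stereo marks does not show: the step is degenerate. The reactant has a five-membered carbon ring with two drawn double bonds, C7-C3 and C8-C1. C3 and C1 each carry one hydrogen. C9 is the one saturated ring carbon: it stands between C3 and C8 and bears a hydrogen and the boron atom B6. B6 lies in another five-membered ring, closed by two oxygen atoms and a two-carbon bridge. C8 bears a hydrogen beside its ring bonds. C7 bears a cyclobutyl group, a four-membered carbon ring, in place of a hydrogen. In the product, C8 is the saturated ring carbon and bears B6 and its hydrogen, while C9 keeps its hydrogen and has lost B6. C9-C3 rises to a double bond, C1-C7 rises to a double bond, C8-C1 drops to a single bond and C7-C3 drops to a single bond. Geometries from B3LYP-D3(BJ)/def2-SVP; on them electronic energies in the gas phase, barriers from the reactant at its lowest located minimum. From B3LYP-D3(BJ)/def2-SVP to B3LYP-D3(BJ)/def2-TZVP this step's barrier goes from 13.3 kcal/mol to 15.3 kcal/mol: by +2.0 kcal/mol. The median move among 92 steps of its class computed alike is +0.8 kcal/mol; eight of ten of those steps lie between +0.3 kcal/mol and +1.5 kcal/mol: this step lies over the upper end of that span. What carries over to a next step computed alike is the barrier at B3LYP-D3(BJ)/def2-SVP plus the class's median, with an allowance of 0.7 kcal/mol, as an estimate of the barrier at B3LYP-D3(BJ)/def2-TZVP: of the steps counted, eight of ten or more bear that out. Taken as it is, this step's barrier at B3LYP-D3(BJ)/def2-SVP misses the one at B3LYP-D3(BJ)/def2-TZVP by 2.0 kcal/mol; with the median added it reads 14.1 kcal/mol and misses by 1.2 kcal/mol: outside the allowance. None of the 92 steps counted is this step.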